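Every ring and every bond stands the same on both sides of this step, and the pyrimidinedione arm stays attached to the ring nitrogen through its methylene. We write the molecule on the board: `c1([nH]c(cc(CN2CCc3[c:5]([CH2:10]2)[c:8](-[c:1]2[c:9]4c(cc[cH:4]2)ccc[cH:7]4)[nH:6]n3)[nH]1)=O)=O`. We read the moving part as C1-C8, the bond from the naphthalene to carbon C8 of a five-membered pyrazole-type ring, and that ring is fused to a six-membered ring holding a nitrogen and the methylene on C5. The step is the passage of two joined aromatic rings through one plane. Next to the axis, C9 belongs to a fused ring, C4 bears a hydrogen, C5 belongs to a fused ring and N6 bears a hydrogen. We set the calculation aside for a moment and write its origin in the corner of the board. The source of both energies and geometries is OrbMol v2, a neural network potential.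

The forecaster looked only at the drawing and the motion and reasoned that the peri hydrogen H7 on the naphthalene reached forward, while the C4 side offered just an ordinary ortho hydrogen H4. The forecaster saw the flanks of the five-membered ring as unequal too, with a small hydrogen H6 on N6 and a ring methylene on C5, and judged it sensible that the flat form in view paired the bulkier peri side with the smaller N6 side. Even so, both sides had to clash at once, H7 against H6 and H4 against the methylene. The forecaster then reckoned that the wide exterior angles of the five-membered ring, some bending of the hydrogen on N6, splayed bonds and a little buckling of the naphthalene relieved part of that cost, and that conjugation regained in the flat form offset a little more. The barrier was therefore judged moderate, above that of a simple phenylnaphthalene and well below that of a hindered, atropisomerically stable biaryl. For the start, the forecaster thought the methylene and the peri hydrogen pushed the rings far from coplanar, while the small ring and residual conjugation stopped them short of perpendicular. The distant pyrimidinedione arm was taken to stay out of the way.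

Now we open the calculation and walk the path from end to end. At the top C9 faces N6 and C4 faces C5. The twist about C1-C8 moves from about 60° at the outset to 7° at the top and to about 55° at the finish. The torsion C9-C1-C8-C5 is 171° at the top. We then check the contacts at each edge of the pass. At the top, where C9 meets N6, H7···H6 is down to 1.65 Å. Where C4 passes C5, the nearest approach is H4···H10 at 2.01 Å. Next we look at the skeleton. At the top the angle C9-C1-C8 comes to 126°; it is 121° at the outset and 121° at the finish. At the outset C1-C8 is 1.47 Å, at the top 1.48 Å, at the finish 1.47 Å. The potential was built to copy ωB97M-V/def2-TZVPD. With that pedigree on the board, we write down the energies. Gas-phase electronic energy is meant, measured from the first minimum. Our profile gives a climb of 8.6 kcal/mol to the saddle point. A single starting conformer lies behind the barrier. Now we hold the forecast against that. On the barrier the forecaster named 10.0 kcal/mol, which is 1.4 kcal/mol too high. The end minus the start is 0.3 kcal/mol, too little to call one the lower. We go back to the forecast on shape. The guess of 63° for the twist at the start was about 3° too wide. A second flat form, C9 beside C5, was left out.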